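For the reaction `C1[C@@H]2[C@@](CC[C@H]1C(=C)C)([CH:4]=[O:7])O2.[C@H]1([C:2]([OH:5])=O)[N:8](/[CH:11]=[CH:6]\C)CCC1>>C1[C@H](C(C)=C)CC[C@]2([C@H:4]([OH:7])[C@H:6](/[CH:11]=[N+:8]3/[C@H]([C:2](=O)[O-:5])CCC3)C)O[C@@H]21`, how high does the barrier lie, and how long are C4-C6 and H5-O5 at the saddle point?

The forecaster could see the structures and the bonds that change, and it could see no calculated number. What happens here is an addition of a proline enamine to an aldehyde.

The structures themselves show this much. In the substrate, C4 is the aldehyde carbon, double-bonded to O7 and attached to a carbon of the epoxide ring. In the propanal proline enamine, C6 and C11 share the double bond, C11 carries N8 of the five-membered ring, and C2, O5 and H5 belong to the carboxylic acid. In the product, C4-C6 and O7-H5 are new bonds and H5-O5 is lost. There, C11-C6 becomes a single bond, N8-C11 becomes a double bond and C4-O7 becomes a single bond. The product has a positive formal charge on N8 and a negative one on O5.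

The forecaster pictured C6 attacking C4 and the acid handing H5 from O5 to O7 in the same step. It reasoned that a bare alkoxide beside an iminium ion would be very costly, so proton transfer would have to keep pace with carbon-carbon bond formation. H5 should then sit roughly shared between O5 and O7, slightly closer to O5. The forming C4-C6 bond should have the length typical of an enamine addition to an activated carbonyl with acid assistance. The forecaster argued that the epoxide oxygen would make C4 more electrophilic, which would lower the barrier. The substituted ring carbon next to C4 should hinder approach, and the cis methyl group of the enamine should add a penalty. The forecaster assumed that attraction between the two partners would offset much of the intrinsic barrier.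

Now the calculation. A neural network potential named OrbMol v2 gave the energies and structures. The measure is gas-phase electronic energy, from the isolated molecules, except where stated.

The climb for this step comes out as a barrier of 5.4 kcal/mol. The blind guess of 5.0 kcal/mol for the barrier lies 0.4 kcal/mol under the calculated value. The step as a whole carries a -8.0 kcal/mol reaction energy, between the separated, relaxed molecules of both sides. The path was followed from a single starting conformer.

Next comes the geometry of the saddle point. On the carbon side, the computation gives C4-C6 measuring 1.97 Å in the transition structure. The guess of 2.00 Å for C4-C6 is 0.03 Å longer than the calculated value. Beside it stands a C4-C6 distance of 1.57 Å at the product end.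

GFN2-xTB gave the Wiberg bond orders. The carbon and nitrogen atoms around the new bond carry a bond order of 0.44 for C4-C6 in the transition state, with a bond order of 1.34 for C11-C6 and a bond order of 1.42 for N8-C11. The two oxygen ends of the molecule show a bond order of 1.41 for C4-O7 and a bond order of 1.25 for O5-C2. For the proton, the computed structure has a bond order of 0.20 for O7-H5 and a bond order of 0.64 for H5-O5.

The distance from O7 to the proton comes out as an O7-H5 distance of 1.44 Å at the transition state, and next to it stands an O7-H5 distance of 0.99 Å at the end of the path.

The remaining question is the bond that breaks. H5 and O5 show H5-O5 of length 0.98 Å at the reactant end and an H5-O5 distance of 1.06 Å at the transition state. The forecast of 1.20 Å for H5-O5 is 0.14 Å longer than the calculated value. The potential was built to copy ωB97M-V/def2-TZVPD. The energy of the saddle point was lowered by three tenths of a kcal/mol, a shift fitted to DFT on related steps.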